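Student: Which bonds have to change in `Clc1ccc([C:3]2=[C:8](Cl)[C:6](=[O:2])[C:5](=[O:9])[O:10]2)cc1>>[O+:9]#[C-:5].Clc1ccc([C:3](=[O:10])[C:8](Cl)=[C:6]=[O:2])cc1`, and what does each reacting atom bear in the products?

Tutor: Two bonds have to break, O10-C5 and C5-C6, and both of them meet at C5. The step drawn here, read from left to right, is a loss of carbon monoxide from a furan-2,3-dione to an alpha-oxoketene. Let us read the reactant, `Clc1ccc([C:3]2=[C:8](Cl)[C:6](=[O:2])[C:5](=[O:9])[O:10]2)cc1`, atom by atom. Its five-membered ring runs O10, C3, C8, C6, C5 and back to O10. C3 is bonded to the ring oxygen O10, and it bears a phenyl ring with a chlorine para to the point of attachment. C3 is joined by a double bond to C8, and C8 bears a chlorine atom. C6 is a ketone carbon, doubly bonded to O2 and singly bonded to C8 and C5. C5 is the carbonyl carbon of the ring's ester link: it is doubly bonded to O9 and singly bonded to O10 and C6, and it carries no other group. Now break the two bonds. The five-membered ring opens, and C5 comes away with O9 as carbon monoxide, `[C-:5]#[O+:9]`, where C5-O9 rises to a triple bond. What remains is the open chain `[O:2]=[C:6]=[C:8](Cl)[C:3](=[O:10])c1ccc(Cl)cc1`. In it, O10-C3 rises to a double bond, C8-C3 drops to a single bond, and C6-C8 rises to a double bond. C3 is now a ketone carbon that bears the chlorophenyl group, C8 bears its chlorine, and C6 is the ketene carbon, with O2 drawn doubly bonded to it on both sides of the arrow.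

Gas phase, electronic energies, barriers from the reactant at its lowest located minimum; the geometries come from B3LYP-D3(BJ)/def2-SVP. This step's barrier is 35.9 kcal/mol at B3LYP/def2-SVP and 35.3 kcal/mol at B3LYP-D3(BJ)/def2-SVP: it moves by -0.6 kcal/mol. Among the 219 steps of its class computed alike the median move is -0.5 kcal/mol; between -1.0 kcal/mol and -0.2 kcal/mol lie eight of ten: this step lies inside that span. Between B3LYP/def2-SVP and B3LYP-D3(BJ)/def2-SVP the class's median move is small, -0.5 kcal/mol: on a next step of this class computed alike it is the allowance that counts: 0.5 kcal/mol around the barrier at B3LYP/def2-SVP with the median added, as in eight of ten or more of these steps. On this step itself 35.9 kcal/mol with the median added gives 35.4 kcal/mol, 0.1 kcal/mol from the 35.3 kcal/mol at B3LYP-D3(BJ)/def2-SVP: within that allowance.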